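`CC(=O)O[C@:4]1(C)[CH2:2][CH:8]=[N:3]1>>CC(=O)O/[C:4](C)=[N:3]/[CH:8]=[CH2:2]`

`C[C@@:4]1(c2ccc(C#N)cc2)[CH2:2][CH:8]=[N:3]1>>C/[C:4](c1ccc(C#N)cc1)=[N:3]\[CH:8]=[CH2:2]`

As drawn, from left to right, either reaction is a four-electron ring opening of a 1-azetine.

Same in both the acetoxy member and the 4-cyanophenyl member: the reactant is a four-membered ring of three carbons and one nitrogen, with one double bond in the ring. Going round it, C4 is bonded to C2 and to N3, C2 is a methylene joined to C8, and C8 carries one hydrogen and is double-bonded to N3. C4 carries a methyl group in both members. The bond changes are also shared. C2-C4 breaks, and that opens the ring. C2-C8 rises to a double bond, N3-C4 rises to a double bond, and C8-N3 drops to a single bond. No new bond forms between atoms that were unbonded in the reactant. The one group that differs is the second substituent on C4, directly on an end of the breaking bond. In the acetoxy member it is an acetoxy group, attached through its single-bonded oxygen. In the 4-cyanophenyl member it is a benzene ring, attached through a ring carbon, with a cyano group at the para position. Each product is an open chain: a terminal methylene C2, double-bonded to C8, then N3, double-bonded to C4, which keeps the methyl group and the varied group.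

Gaps of 1.0 kcal/mol or less are left uncalled; the numbers compared are electronic energies at B3LYP-D3(BJ)/def2-SVP; both media are asked on one set of geometries, optimised in the gas phase; both members' barriers are counted from the reactant at its lowest located minimum.

For the acetoxy member the barrier in the gas phase is 28.8 kcal/mol, for the 4-cyanophenyl member it is 31.1 kcal/mol: the acetoxy member has the lower one, by 2.3 kcal/mol.

The barriers in a conductor-like polarizable continuum model of acetonitrile are 30.1 kcal/mol for the acetoxy member and 31.8 kcal/mol for the 4-cyanophenyl member; between the two lies a gap of 1.7 kcal/mol, the acetoxy member being the lower.

From the gas phase to the conductor-like model of acetonitrile the acetoxy member's barrier moves by +1.3 kcal/mol and the 4-cyanophenyl member's by +0.7 kcal/mol; the gap between the two, counted as the 4-cyanophenyl member's barrier less the acetoxy member's, changes from +2.3 kcal/mol to +1.7 kcal/mol, by 0.6 kcal/mol.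

Across 399 counted pairs of 336 reactions in this class, the median size of a barrier's move is 0.4 kcal/mol, that of a gap's move 0.4 kcal/mol; 0.9 kcal/mol or less holds for eight of ten gaps; where the gap is called in the gas phase, in 266 pairs, the order holds in the conductor-like model of acetonitrile in 248, turns in none and is too close to call in 18; the count holds this pair too.

If a further pair of this class is in question, what the gap is in the gas phase serves as the estimate in the conductor-like model of acetonitrile, and 0.9 kcal/mol is what eight of ten keep within; the barriers themselves move no further in this class: 0.4 kcal/mol in the median against 0.4 kcal/mol; none of these numbers says how accurate the continuum model is.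

Worked on this pair: a move of 0.6 kcal/mol, within the 0.9 kcal/mol that eight of ten keep; the acetoxy member has the lower barrier in the gas phase and in the conductor-like model of acetonitrile alike: the order holds.

How often such an estimate holds was counted on some computed cases of the class; for further cases it may hold less often.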